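The bonds to account for in `Cl[C:6][CH2:5]c1ccc(Br)cc1>>Cl/[CH:6]=[CH:5]/c1ccc(Br)cc1`: H5-C6 forms, H5-C5 breaks, and C5-C6 rises to a double bond. The step drawn here, read from left to right, is a 1,2-shift of hydrogen in a singlet carbene.

Start on the left. C6 is the carbene carbon: as drawn it has two neighbours, chlorine and C5, and it carries no hydrogen. C5 has four neighbours: C6, H5, a second hydrogen that bears no label, and the aryl group. Both sides of the arrow are neutral, with no formal charge on any atom.

Now the groups at the reacting atoms. Chlorine stands directly on C6, the atom that takes up H5. The aryl group stands directly on C5, the atom that gives up H5, and so it stands next to the carbene carbon. The ring is a six-membered benzene ring. Its one substituent besides the side chain is a bromine, para to the ring carbon that carries the side chain. No ring bond appears among the bonds that change, and the bromine keeps its place on both sides of the arrow.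

Now the account of the step itself. H5 moves from C5 to the neighbouring atom C6, and it is the one atom that changes its attachment. The unnamed hydrogen stays on C5, the aryl group stays on C5, and the chlorine stays on C6. Counting bonds on C6, the carbene has two and the product has four, with the double bond counted twice. C5 stays at four throughout the bookkeeping: it trades H5 for the second bond to C6.

On the right, then, stands an alkene. C6 holds chlorine, the former H5 and the double bond to C5. C5 holds the aryl group, the unnamed hydrogen and the same double bond. The drawing places the chlorine and the aryl group trans across that double bond. In all, one bond forms, one breaks and one changes its order, and all three lie among the atoms H5, C5 and C6.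

A bond's progress is the share made of its change in Wiberg bond order from end to end of the path; the energies, electronic, in the gas phase, at B3LYP-D3(BJ)/def2-SVP, count from the minimum at the reactant end of the path. 7.8 kcal/mol up to the saddle point, -64.9 kcal/mol from end to end of the path. At the saddle point H5-C6 measures 1.35 Å (bond order 0.42) and H5-C5 measures 1.29 Å (bond order 0.48). 43%: so far, on the mean, the two forming and breaking bonds have come at the saddle point; over 74 steps of the class, computed alike, the median is 48%, and the middle eight tenths run from 38% to 52%: this step lies inside that span. These steps split at their median reaction energy, -53.6 kcal/mol: the more downhill half has its saddle points at a median of 44%, the other half at 51%: in this class the bonds have come less far at the saddle points of the more downhill steps; this step is of the more downhill half. Its class beside two others computed alike, in the order of their median reaction energies; each gives that median and the median of how far the bonds have come at the saddle points: this step's class, 74 steps: -53.6 kcal/mol, 48%; a selenoxide syn elimination, 35 steps: -6.7 kcal/mol, 46%; a cheletropic loss of sulfur dioxide from a 3-sulfolene to a diene, 485 steps: +1.0 kcal/mol, 54%. Within 10 points of the median of this step's class: there lie eight of ten or more of its steps, and so much a next step of the class has to allow for; less far the more downhill that next step is. At the more reliable ωB97M-V/def2-TZVP the median reaction energy for the cheletropic loss of sulfur dioxide from a 3-sulfolene to a diene would be about +14 kcal/mol in place of +1.0 kcal/mol.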